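In `CC(=O)[C:6]1=[CH:1][C@:10]2(C(F)(F)F)[C:5](=O)[O:3][C@H:11]1[CH:9]=[CH:7]2>>O=[C:5]=[O:3].CC(=O)[c:6]1[cH:11][cH:9][cH:7][c:10](C(F)(F)F)[cH:1]1`, C10-C5 and C11-O3 break, and no bond forms between atoms that were not already joined. The reactant contains a carbon ring of six atoms. Its members run from C10 through C1, C6, C11, C9 and C7 back to C10, with double bonds at C1-C6 and C7-C9. A lactone link spans this ring between C10 and C11: C10 is bonded to the carbonyl carbon C5, C5 to the oxygen O3, and O3 to C11. C10 carries the trifluoromethyl group as its fourth substituent, beside C1, C7 and C5, and has no hydrogen. C11 is bonded to C6, C9, O3 and one hydrogen. The acetyl group stands on C6, the alkene carbon directly bonded to C11, and C1, the other end of that double bond, is bonded to C10 and bears one hydrogen. C7 and C9 each bear one hydrogen as well. With the link gone, C5 and O3 depart with the carbonyl oxygen as carbon dioxide, and O3-C5 rises to a double bond. The carbon ring is now a benzene ring, in which C10 and C11 each have three neighbours.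

A card (a summary in numbers, counted over reactions of one class) of this reaction's class rests on 30 reactions that we have computed ourselves; each is, as drawn, a retro-Diels-Alder loss of carbon dioxide from the bicyclic adduct of a 2-pyrone and an alkyne; these reactions all start from the adduct of a 2-pyrone with one group at position 3, and a terminal alkyne; they have 16 to 22 non-hydrogen atoms in all. The setting: electronic energy, ωB97M-V/def2-TZVP//B3LYP-D3(BJ)/def2-SVP, the gas phase; a barrier is measured from the minimum at the reactant end of the path. The card's barriers: median 18.9 kcal/mol; eight in ten from 17.3 kcal/mol to 20.0 kcal/mol. How far the median of the others carries as an estimate, the members show: left out in turn and given it, they are missed by 0.7 kcal/mol on the mean; for 97% of them it lies within two kcal/mol. This reaction's own estimate, made without it, is 18.8 kcal/mol. This reaction's own calculation finds a barrier of 19.3 kcal/mol. This barrier lies inside the span in which eight of ten of the card's barriers lie. At 0.5 kcal/mol too low, the estimate's miss is smaller than the card's mean error of 0.7 kcal/mol. At the saddle point, eight of ten of the card's reactions show C10-C5 at 1.76 Å to 1.84 Å; estimate 1.79 Å, calculation 1.84 Å; eight of ten of the card's reactions show C11-O3 at 1.86 Å to 1.92 Å; estimate 1.90 Å, calculation 1.88 Å.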